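`[CH:7]#[N+:2][NH-:5].c1cncc([C:1]#[CH:4])c1`

Count the ring before trusting any picture of it. The reacting atoms are C7, N2 and N5 of `[CH:7]#[N+:2][NH-:5]` and C1 and C4 of `c1cncc([C:1]#[CH:4])c1`, and at the transition state they form a ring of five atoms. The product is `c1cncc(-[c:1]2[cH:7][n:2][nH:5][cH:4]2)c1`. As drawn, two bonds form. C7-C1 forms between the carbon end of the three-atom partner and the alkyne carbon that carries the pyridine ring. N5-C4 forms between the nitrogen that bears a hydrogen and the terminal alkyne carbon. Inside the partners, the C7-N2 triple bond and the C1-C4 triple bond are both drawn with their orders reduced in the product ring. N5 carries the formal negative charge and N2 the formal positive one in the starting material; neither charge is drawn in the product.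

What has to be known? How high is the climb? Where on the path does the top lie? How far along is each of the two new bonds there? Do the bond changes come in one stage or in several?

None of these can be asked without fixing terms. For the energies, the level is B3LYP-D3(BJ)/def2-SVP in the gas phase and the energies are given in electronic energy, unless something else is named; a barrier is counted from the complex of the two partners. For the bonds, by bond order is meant the Wiberg bond order in the IAO basis.

Now the position of the top, which has to be settled ahead of its height: the transition state lies at 21% of the stretch of the path in which the bonds change. Measured against the bond changes themselves, judged by how far the bond changes have come, the transition state is early. What do the two new bonds look like at that place? In the optimised saddle point, at the transition state, C7-C1 and N5-C4 are about equally far along.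

Then the height. The calculation finds a barrier in electronic energy above the complex of the two partners at B3LYP-D3(BJ)/def2-SVP in the gas phase that comes to 11.8 kcal/mol. A sceptic asks for a second opinion on the same geometry, and it comes as a barrier in electronic energy above the complex of the two partners at ωB97M-V/def2-TZVP//B3LYP-D3(BJ)/def2-SVP in the gas phase that comes to 12.8 kcal/mol.

Beyond the top, the thing to watch is the pair of contacts that close the ring, C7 to C1 and N5 to C4, and the energy that goes with them. In the middle of the stretch, at 50% of the stretch of the path in which the bonds change the electronic energy at B3LYP-D3(BJ)/def2-SVP in the gas phase is 4.3 kcal/mol below the complex of the two partners, with C7-C1 at 1.99 Å (bond order 0.65), N5-C4 at 2.06 Å (0.62).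

How is each bond's own midpoint placed? C7-C1 is half changed at 50% of the stretch of the path in which the bonds change, and N5-C4 is half changed at 52% of that stretch. As for the number of stages, along the path the bonds change in one stage.

What remains is the product end, where the question is what lengths and bond orders the two ring-closing bonds have reached and where the energy stands: at 96% of the stretch of the path in which the bonds change the electronic energy at B3LYP-D3(BJ)/def2-SVP in the gas phase is 86.0 kcal/mol below the complex of the two partners, with C7-C1 at 1.49 Å (bond order 1.20), N5-C4 at 1.49 Å (1.17).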